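Bonds to make in `N#CC[N:5]=[N+:3]=[N-:7].CCO[C:6]#[CH:8]>>CCO[c:6]1[n:7][n:3][n:5](CC#N)[cH:8]1`: N5-C8 and N7-C6, and no pair of bonded atoms comes apart outright. The step drawn here, read from left to right, is a 1,3-dipolar cycloaddition of an azide to an alkyne.

Left side, two molecules. The azide `N#CC[N:5]=[N+:3]=[N-:7]` is a chain of three nitrogens in the order N5, N3, N7. N3 in the middle carries the formal plus charge and N7 at the end carries the formal minus charge. N5, the inner end, bears a cyanomethyl group: a methylene joined to a cyano group. The alkyne `CCO[C:6]#[CH:8]` is ethoxyacetylene. C6 bears the oxygen of the ethoxy group and C8 bears one hydrogen.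

Right side, one molecule: the triazole `CCO[c:6]1[n:7][n:3][n:5](CC#N)[cH:8]1`. Its five-membered ring runs C6, N7, N3, N5, C8 and back to C6. The new bond N5-C8 joins the nitrogen with the cyanomethyl group to the carbon with the hydrogen. The new bond N7-C6 joins the end nitrogen to the carbon with the ethoxy group. The triple bond C6-C8 of the alkyne is a ring bond here. The double bond N3-N7 of the azide is a ring bond too, and the formal charges on N3 and N7 are gone.

All energies are electronic energies in the gas phase; both levels are run on one set of geometries, from B3LYP-D3(BJ)/def2-SVP; each reaction energy is taken between the separate, relaxed molecules of the two sides. This step's reaction energy reads -76.7 kcal/mol at B3LYP/def2-SVP and -81.7 kcal/mol at B3LYP-D3(BJ)/def2-SVP: a shift of -5.0 kcal/mol. For this class (427 counted steps), the median shift is -6.7 kcal/mol, with eight of ten between -8.2 kcal/mol and -5.3 kcal/mol; among those counted, this step lies over that span. As to a further step of the class, its reaction energy at B3LYP/def2-SVP less 6.7 kcal/mol stands for the one at B3LYP-D3(BJ)/def2-SVP, with a margin of 1.5 kcal/mol (how far the span above reaches from its median); that margin is on the change of level alone. This step by the rule: -76.7 kcal/mol less 6.7 kcal/mol comes to -83.4 kcal/mol; at B3LYP-D3(BJ)/def2-SVP the calculation gives -81.7 kcal/mol; 1.7 kcal/mol apart, outside the margin.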